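`FC(F)(F)O[C:8]1=[C:1](Cl)[C@H:2]2CC[C@@H:4]1[C:5]2=[O:3]`

Which bonds change when this bridged ketone gives up its carbonyl bridge, and how far does the barrier depend on the kind of calculation?

The bonds that have to break are C2-C5 and C4-C5, in this reaction: `FC(F)(F)O[C:8]1=[C:1](Cl)[C@H:2]2CC[C@@H:4]1[C:5]2=[O:3]>>[O+:3]#[C-:5].FC(F)(F)O[C:8]1=[CH:4]CC[CH:2]=[C:1]1Cl`. The step drawn here, read from left to right, is a cheletropic loss of carbon monoxide from a cyclic ketone to a diene. The reactant `[O:3]=[C:5]1[C@H:4]2CC[C@@H:2]1[C:1](Cl)=[C:8]2OC(F)(F)F` is a bridged bicyclic ketone: a six-membered carbon ring spanned by a one-atom carbonyl bridge. That bridge is C5, which carries O3 and stands between the bridgehead carbons C2 and C4. Each bridgehead bears one hydrogen and one carbon of a two-methylene chain that links C2 to C4 on one side of the ring. On the other side, C2 is bonded to C1 and C4 to C8, and C1-C8 is the ring's double bond. C1 bears a chlorine atom, and C8 bears a trifluoromethoxy group through oxygen. C5 departs with O3 as carbon monoxide `[C-:5]#[O+:3]`, in which C5-O3 is a triple bond. In the diene `FC(F)(F)O[C:8]1=[CH:4]CC[CH:2]=[C:1]1Cl`, C2-C1 rises to a double bond, C8-C4 rises to a double bond, and C1-C8 drops to a single bond. C2 and C4 now each bear one hydrogen on a doubly bonded carbon.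

On geometries from B3LYP-D3(BJ)/def2-SVP throughout: electronic energies in the gas phase, with barriers from the reactant at its lowest located minimum. From B3LYP-D3(BJ)/def2-SVP to ωB97M-V/def2-TZVP this step's barrier goes from 33.5 kcal/mol to 36.4 kcal/mol: by +2.9 kcal/mol. Among the 386 steps of its class computed alike the median move is +2.5 kcal/mol; between +1.2 kcal/mol and +3.4 kcal/mol lie eight of ten: this step lies inside that span. For a next step of this class computed alike, add the class's median to its barrier at B3LYP-D3(BJ)/def2-SVP and allow 1.3 kcal/mol either way for the barrier at ωB97M-V/def2-TZVP: it held in eight of ten or more of these steps. With nothing added this step's barriers at B3LYP-D3(BJ)/def2-SVP and at ωB97M-V/def2-TZVP lie 2.9 kcal/mol apart; the sum with the median, 36.0 kcal/mol, is 0.4 kcal/mol off, within the allowance. This step belongs to the 386 steps counted.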